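Which bonds have to be made and broken in `[CH2:8]=[N+:9]=[N-:1].C[C:4]([N+](=O)[O-])=[CH2:5]>>C[C@@:4]1([N+](=O)[O-])[N:1]=[N:9][CH2:8][CH2:5]1`, and how high is the barrier of this step?

Two bonds have to be made, C8-C5 and N1-C4, and two drawn double bonds, C8-N9 and C5-C4, drop to single bonds.

The step drawn here, read from left to right, is a 1,3-dipolar cycloaddition of a diazo compound to an alkene.

Take the diazo compound `[CH2:8]=[N+:9]=[N-:1]` from its carbon end. C8 is a methylene carbon with two hydrogens, and it is doubly bonded to N9. N9 carries a formal plus charge and is doubly bonded to N1, the terminal nitrogen, which carries a formal minus charge. That makes a chain of three atoms, with C8 and N1 as its two ends.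

The alkene `[CH2:5]=[C:4](C)[N+](=O)[O-]` has its double bond between C5 and C4. C5 is a terminal methylene carbon with two hydrogens. C4 bears both substituents: a methyl group and a nitro group, the latter attached through its nitrogen.

The ends of the chain pair with the ends of the double bond in one way: methylene carbon C8 pairs with methylene carbon C5, and terminal nitrogen N1 pairs with the substituted carbon C4. Each atom also keeps the neighbours it started with. N9-N1 is drawn as a double bond on both sides of the arrow.

The product `C[C@:4]1([N+](=O)[O-])[CH2:5][CH2:8][N:9]=[N:1]1` has a new ring of five atoms, made up of C4, N1, N9, C8 and C5. The formal charges on N9 and N1 are gone. C4 now bears the methyl group, the nitro group, N1 and C5, and it is drawn with one configuration.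

Both barriers count from the separated molecules, at B3LYP-D3(BJ)/def2-SVP, with geometries and harmonic frequencies of that level, as ideal gases at 298.15 K and 1 atm each; in this class two molecules meet at the saddle point.

Added here are the changes in zero-point energy and thermal enthalpy and the entropy term, which is minus the temperature times the change in entropy.

5.6 kcal/mol in electronic energy, 19.3 kcal/mol in free energy: a correction of +13.7 kcal/mol.

The entropy term alone comes to +12.5 kcal/mol: at the saddle point two molecules move as one unit, and free motion has turned into vibration.

Four in five of 641 counted reactions of the class show a correction from +13.4 kcal/mol to +15.5 kcal/mol, median +14.4 kcal/mol; here it lies inside that range.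

A margin of 1.1 kcal/mol around the electronic barrier plus 14.4 kcal/mol took in at least four in five of these reactions: keep it for a further reaction.

5.6 kcal/mol plus 14.4 kcal/mol makes 20.0 kcal/mol; computed: 19.3 kcal/mol; the gap, 0.7 kcal/mol, lies inside the margin.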